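Bonds to make and break, straight from the drawing, for my own later reference: `O=[C:5]1[CH2:7][C@:8](c2ccncc2)(C(F)(F)F)[O:4]1>>O=[C:5]=[CH2:7].FC(F)(F)[C:8](c1ccncc1)=[O:4]`. The step drawn here, read from left to right, is a [2+2] cycloreversion of a beta-lactone to a ketene and a carbonyl compound. Two bonds break, C7-C8 and O4-C5, and no new connection between separate atoms forms. The reactant `O=[C:5]1[CH2:7][C@:8](c2ccncc2)(C(F)(F)F)[O:4]1` is a four-membered ring of C5, C7, C8 and O4, with O4 as its one ring oxygen. C5 is the carbonyl carbon of the lactone: it bears an exocyclic oxygen, and its ring neighbours are O4 and C7. C7 is a methylene carbon with two hydrogens. C8 is the drawn stereocentre, and besides O4 and C7 it carries a trifluoromethyl group and a pyridine ring, attached through the ring carbon opposite the nitrogen. The two fragments are C5 with C7, and C8 with O4. In the C5 fragment, C7-C5 rises to a double bond, and the ketene `[CH2:7]=[C:5]=O` stands with C5 between its methylene end and the oxygen. In the O4 fragment, C8-O4 rises to a double bond, and the ketone `[O:4]=[C:8](c1ccncc1)C(F)(F)F` has C8 as its carbonyl carbon, flanked by the trifluoromethyl group and the pyridine ring. With three partners there, C8 is no stereocentre in the product. One level serves throughout, B3LYP-D3(BJ)/def2-SVP, and the energies are electronic; a solvent model enters by single points alone, on the geometries optimised in the gas phase; barriers are heights above the reactant at its lowest located minimum. This step's barrier is 55.3 kcal/mol in a conductor-like polarizable continuum model of acetonitrile and 56.0 kcal/mol in the SMD (solvation model based on density) continuum model of acetonitrile, and the shift is +0.7 kcal/mol. Among the steps counted for the class, 167 in all, the shift of the barrier has +0.5 kcal/mol as its median and +0.3 kcal/mol to +0.8 kcal/mol as the span of eight in ten; this step is one of the counted; it lies within that span. With a further step of the class in view, the barrier in the conductor-like model of acetonitrile plus 0.5 kcal/mol serves as the estimate of the one in the SMD model of acetonitrile; that estimate has a margin of 0.3 kcal/mol, the span's greatest distance from the median; the margin is on the shift alone, not on how true either model is; at 0.3 kcal/mol the margin is over half of the median's 0.5 kcal/mol: the rule says which way the barrier shifts rather than how far. Taking this step as the case, 55.3 kcal/mol plus 0.5 kcal/mol is 55.8 kcal/mol, and the calculation in the SMD model of acetonitrile has 56.0 kcal/mol; the two lie 0.2 kcal/mol apart, inside the margin; with nothing added the gap would be 0.7 kcal/mol.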